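The forecaster could see two drawn reactants and two drawn products, the list of bonds that change, and the method to be used. It could see no optimised geometry, no bond order and no energy. The reactants are `C=N[NH:5]C`, in which N5 carries H5, a methyl group and the imine nitrogen, and `C[CH2:1][CH:4]=O`, in which the aldehyde carbon C4 is bonded to the methylene carbon C1 of an ethyl group. The products are `C[CH3:1]` and `C=N[N:5](C)[CH:4]=O`. Between the two sides C1-C4 breaks and N5-H5 breaks, while C4-N5 forms and C1-H5 forms. The reacting atoms C1, H5, N5 and C4 make up a ring of four atoms at the transition state.

From the structures alone, the forecaster reasoned that an exchange through four centres should be costly. It argued that H5 would have to go to a saturated carbon that offers no low-lying empty orbital. It judged the bond between C1 and C4 to be a strong single bond that nothing on the ethyl side would weaken. A ring this small was expected to give poor overlap for the transfer of hydrogen. The forecaster thought that the conjugation of the nitrogen lone pair with the carbonyl group in the product would do little for the barrier, since it should develop only once the new bond is largely made. On the geometry, the forecaster pictured C1-C4 as stretched but not severed. It expected C1-H5 to be still long, because C1 would gain its new partner only late. The forecaster assumed roughly balanced bond strengths on the two sides and concluded that the transition state should be central.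

Bond orders (Wiberg, IAO basis) and IAO charges are ours, at B3LYP-D3(BJ)/def2-SVP on the geometries of the RGD1 data set. The saddle point and the energies are that set's own: electronic energies at B3LYP-D3/TZVP in the gas phase, each side as the set optimised it, each molecule on its own. The set assigned the saddle point to this reaction with a trained classifier, and it reports no path followed from it at a DFT level.

The geometry of the four-membered ring comes before the energies, and the carbon-carbon bond is the natural place to begin. The optimised saddle point has C1-C4 measuring 2.16 Å at the transition state. For this distance, the forecast of 2.10 Å for C1-C4 is 0.06 Å shorter than the calculated value and counts as a hit. Its bond order gives the same bond in another currency: the analysis assigns a C1-C4 bond order of 0.37. The hydrogen is the next atom to ask about. The saddle-point structure shows C1-H5 measuring 1.51 Å. The forecast of 1.45 Å for C1-H5 is 0.06 Å shorter than the calculated value and counts as a hit. The two remaining edges of the ring complete the picture, with C4-N5 measuring 1.68 Å and N5-H5 measuring 1.22 Å.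

How far has each bond changed at this one geometry? For the two bonds at C1: C1-C4 has made 63% of its change in bond order, and C1-H5 has made 30% of its change in bond order. For the two bonds at N5: C4-N5 has made 56% of its change in bond order, and N5-H5 has made 45% of its change in bond order. Only two pairwise statements are supported by these shares. At the transition state, C1-C4 is further along than C1-H5. At the transition state, C1-H5 is less advanced than C4-N5. Over the whole ring, on average the four forming and breaking bonds stand at 48% of their change in bond order at the transition state. As to where the saddle point stands between the two sides, the blind forecast that the transition state would be central holds: the transition state is central.

The energies come last. The two sides are separated by a -16.5 kcal/mol reaction energy. At this level, the reaction is more downhill than the forecaster's assumption of roughly balanced bond strengths would suggest. For the back reaction the data set implies a reverse barrier above the separate products that comes to 83.0 kcal/mol. In the forward direction the saddle point corresponds to a barrier of 66.5 kcal/mol above the separate reactants. On that height, the blind forecast of 58.0 kcal/mol for the barrier lies 8.5 kcal/mol under the calculated value.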